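Here is the problem as it is set. Take the step `[H]/[O+]=[C-:2]/[C:6](=[CH:4]\C)[CH3:8]>>C[CH:4]([C:6]#[C:2]O)[CH3:8]`, in which a methyl group changes its carbon. How high is the barrier, and how long are the forming bond C4-C8 and the breaking bond C8-C6 at the transition state? For the convention, energies are given in electronic energy at B3LYP-D3/TZVP in the gas phase, unless something else is named, and a barrier is counted from the reactant as the data set optimised it on its own. The energies are the RGD1 data set's own, at B3LYP-D3/TZVP; the set assigned the saddle point to this reaction with a trained classifier and reports no path followed from it at a DFT level; bond orders and charges are ours, at B3LYP-D3(BJ)/def2-SVP on the data set's geometries.

Now let us solve it, and you begin with the drawn structures. What is bonded to what in the reactant? C6 carries the methyl carbon C8, it is drawn with a double bond to C4, and it holds a single bond to C2, the carbon that bears the formal negative charge next to the positively charged oxygen. And in the product? C8 sits on C4, C2 and C6 are drawn with a triple bond between them, and the double bonds from C4 to C6 and from C2 to the oxygen have both become single. Between the two pictures C4-C8 forms and C8-C6 breaks. Which atoms make up the reacting ring? C4, C6 and C8, three atoms.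

What would you expect before any number is seen? The forecaster pictured a methyl shift in which C8 would bridge C6 and C4 roughly evenly, with both partial bonds expected to be stretched. The forecaster reasoned that an alkyl group should be costly to shift, since it has no lone pair or pi system of its own to offer. It reasoned that donation from the hydroxy oxygen into C2 should leave C4 a weaker target for the methyl group and should add to the cost. The forecaster thought that the new triple bond would make the product side the more stable one.

Turn to the geometry at the saddle point. The calculation gives lengths of 2.00 Å for C4-C8 and 1.75 Å for C8-C6 at the transition state. On the forming bond, the forecast of 1.95 Å for C4-C8 came out 0.05 Å too short, which counts as a hit. On the breaking bond, the forecast of 1.85 Å for C8-C6 came out 0.10 Å too long, which counts as a hit.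

How far has each bond come? One word on the measure: the bond orders are of Wiberg's kind, in the IAO basis and the charges are IAO charges, at B3LYP-D3(BJ)/def2-SVP on the data set's geometries. The calculation gives a bond order of 0.45 for C4-C8 at the transition state and a bond order of 0.57 for C8-C6. On the shares of change, C4-C8 has made 45% of its change in bond order, and C8-C6 has made 44% of its change in bond order. You can also ask about the two bonds of the carbon backbone, and there the calculation finds a bond order of 1.86 for C2-C6 and a bond order of 1.26 for C4-C6. As for where the saddle point stands between the two sides, this is a central transition state.

Now the question that you have been waiting for: how high is the climb? The calculation gives a barrier of 55.8 kcal/mol in electronic energy at B3LYP-D3/TZVP in the gas phase (above the reactant as the data set optimised it on its own). Here the blind forecast of 32.0 kcal/mol for the barrier in electronic energy at B3LYP-D3/TZVP in the gas phase (above the reactant as the data set optimised it on its own) came out 23.8 kcal/mol too low.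

What of the two sides against each other? The calculation gives a reaction energy of -13.7 kcal/mol in electronic energy at B3LYP-D3/TZVP in the gas phase (between the molecules of the two sides, each as the data set optimised it on its own). For the way back it gives a reverse barrier of 69.5 kcal/mol in electronic energy at B3LYP-D3/TZVP in the gas phase (above the product as the data set optimised it on its own).

The answer: a barrier of 55.8 kcal/mol in electronic energy at B3LYP-D3/TZVP in the gas phase (above the reactant as the data set optimised it on its own); C4-C8 at 2.00 Å and C8-C6 at 1.75 Å at the transition state.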